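How far can a class's median stand in for one of its members? I want to test that on a single case, and I start with the drawings.

The reactant is `N/[CH:4]=[C:9](/O)C[C:5](=O)[NH2:2]`. I read it atom by atom. C4 carries an amino group and is double-bonded to C9. C9 bears a hydroxyl group and a methylene link. That link leads to C5, the carbon of a primary amide, and N2 is the amide nitrogen.

The product is `N[CH:4]([C:9]1(O)C[C:5]1=O)[NH2:2]`. Now C9 sits in a three-membered ring with the methylene carbon and C5. C5 keeps its oxygen. N2 has moved to C4, which now holds two amino groups.

So I can list the changes. C5-C9 forms. N2-C4 forms. C5-N2 breaks. C9-C4 drops to a single bond. The reacting atoms C5, C9, C4 and N2 form a ring of four atoms at the transition state. One molecule, one step, the nitrogen handed across while the ring closes.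

What do the members share?

The members of the class share this much: C5-C9 and N2-C4 form, C5-N2 breaks, and C9-C4 changes its bond order, from one reactant molecule, in the RGD1 data set, computed anew at B3LYP-D3(BJ)/def2-SVP. Nothing else is shared by rule. The numbers of the class are counted over the 32 reactions of this class from the RGD1 data set that we have computed anew, each with a path of our own that joins its two ends.

Before I take up an energy I fix the convention: barriers are counted from the minimum at the reactant end of the path; unless something else is named they are given in electronic energy, in the gas phase, at ωB97M-V/def2-TZVP//B3LYP-D3(BJ)/def2-SVP.

Where does the middle of the distribution lie? The count over those reactions gives a median barrier of the class of 79.4 kcal/mol in electronic energy above the minimum at the reactant end of the path. That is my anchor. It is a median, and it is not this reaction's barrier. And the bottom edge? There I find a 10th-percentile barrier of the class of 65.1 kcal/mol.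

What does the card say for my reaction when my reaction is held out? Here the answer comes with its miss: the class card's estimate of 79.5 kcal/mol for the barrier in electronic energy above the minimum at the reactant end of the path at ωB97M-V/def2-TZVP//B3LYP-D3(BJ)/def2-SVP in the gas phase, made without this reaction, came out 3.8 kcal/mol too high.

How good is this way of estimating over the set? The leave-out test yields a mean absolute error of 11.9 kcal/mol for the card's own estimate of the barrier in electronic energy (the median of the other members), each member left out in turn.

Now the case's own energies. The calculation finds a 75.7 kcal/mol barrier in electronic energy above the minimum at the reactant end of the path at ωB97M-V/def2-TZVP//B3LYP-D3(BJ)/def2-SVP in the gas phase. And across the whole step? From end to end it comes to a reaction energy of 46.3 kcal/mol in electronic energy between the minima at the two ends of the path at ωB97M-V/def2-TZVP//B3LYP-D3(BJ)/def2-SVP in the gas phase.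

The lengths remain. What spread do the saddle points of the set show for the breaking bond? I note a median C5-N2 length of 1.64 Å at the transition states of the class and a 10th-percentile C5-N2 length of 1.54 Å. For the two forming bonds the upper edge is a 90th-percentile C5-C9 length of 2.05 Å and a 90th-percentile N2-C4 length of 2.05 Å.

My own saddle point has 1.55 Å for C5-C9 and 1.91 Å for N2-C4 and 1.55 Å for C5-N2 at the transition state.

I go through the length estimates bond by bond. For the ring-closing bond, the class card's estimate of 1.62 Å for C5-C9 at the transition state, made without this reaction, came out 0.07 Å too long. For the new bond to nitrogen, the class card's estimate of 1.89 Å for N2-C4 at the transition state, made without this reaction, came out 0.02 Å too short. For the amide bond, the class card's estimate of 1.66 Å for C5-N2 at the transition state, made without this reaction, came out 0.11 Å too long.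

How do the two bonds at N2 compare in length? In the optimised structure, C5-N2 at the transition state, 1.55 Å, is shorter than N2-C4, 1.91 Å.

How far along is each bond? I need a yardstick for that: bond orders are Wiberg bond orders in the IAO basis, at B3LYP-D3(BJ)/def2-SVP. By that yardstick, C5-C9 is further along than N2-C4 at the transition state. Likewise, at the transition state, C5-N2 is less advanced than C5-C9. And where on the path does the saddle point lie? On that, this is a central transition state.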